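I read the drawing and commit to what it shows. `CO[C@:8]1(C(C)(C)C)[CH:7]=[CH:2][C:5]1=O>>CO/[C:8](C(C)(C)C)=[CH:7]\[CH:2]=[C:5]=O` On the left stands a four-membered ring of carbon atoms. C8 is the ring carbon with two substituents, a methoxy group and a tert-butyl group. C5 is its neighbour in the ring, and C5 carries the carbonyl oxygen. C7 is the other neighbour of C8. C2 sits between C7 and C5. C7 and C2 each hold one hydrogen. The methoxy oxygen sits on C8 and the carbonyl oxygen on C5, and those two carbons are bonded to each other.

As drawn, from left to right, this step is an electrocyclic ring opening of a cyclobutenone to a vinylketene.

Now the bonds, one at a time. C5-C8 breaks. C2-C7 drops to a single bond. C7-C8 rises to a double bond. C5-C2 rises to a double bond. On the right, C5 is bonded to C2 and to the oxygen by two double bonds, and the chain runs C8, C7, C2, C5. The methoxy and tert-butyl groups stand on C8 on both sides of the arrow.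

I need the terms for the numbers. The setting, unless another is named: electronic energy, B3LYP-D3(BJ)/def2-SVP, the gas phase; a barrier is measured from the minimum at the reactant end of the path. Bond orders are Wiberg bond orders in the IAO basis.

The bond to watch is C5-C8, and I take its length and order point by point. The point at 6% of the stretch of the path in which the bonds change has an electronic energy at B3LYP-D3(BJ)/def2-SVP in the gas phase of 10.9 kcal/mol above the minimum at the reactant end of the path, with 1.70 Å for C5-C8 (bond order 0.82).

Where does the transition state lie? The transition state lies at 60% of the stretch of the path in which the bonds change.

What does C5-C8 look like there? The point at 60% of the stretch of the path in which the bonds change has an electronic energy at B3LYP-D3(BJ)/def2-SVP in the gas phase of 31.9 kcal/mol above the minimum at the reactant end of the path, with 2.10 Å for C5-C8 (bond order 0.40).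

How high is the barrier? The calculation gives a barrier in electronic energy above the minimum at the reactant end of the path at B3LYP-D3(BJ)/def2-SVP in the gas phase that comes to 31.9 kcal/mol. Beside it stands a barrier in electronic energy above the minimum at the reactant end of the path at ωB97M-V/def2-TZVP//B3LYP-D3(BJ)/def2-SVP in the gas phase that comes to 36.4 kcal/mol.

How far has the breaking bond come at the transition state? Early or late is judged here by the bond order: the breaking bond has come 59% of its way at the transition state (early under 40%, late over 60%), which makes it central; the place on the way, in per cent of the stretch, is a second measure.

Where on the stretch does C5-C8 pass the midpoint of its change? C5-C8 reaches half of its change at 54% of the stretch of the path in which the bonds change.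

I stay with C5-C8 on the descent. The point at 95% of the stretch of the path in which the bonds change has an electronic energy at B3LYP-D3(BJ)/def2-SVP in the gas phase of 20.9 kcal/mol above the minimum at the reactant end of the path, with 2.39 Å for C5-C8 (bond order 0.12). From the point at 95% of that stretch the energy has 27.1 kcal/mol yet to fall to the minimum at the product end of the path. This step has a reaction energy in electronic energy between the minima at the two ends of the path at B3LYP-D3(BJ)/def2-SVP in the gas phase that comes to -6.2 kcal/mol.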